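`[N-:9]=[N+:5]=[O:6].Brc1ccc(C[C:4]#[CH:1])cc1`

The question is what this step makes from its two molecules, which bonds change, and how far apart its two reaction energies lie, with what margin for a further step.

The ring in which the bonds change holds five atoms, C1, C4, N9, N5 and O6, and the reaction as drawn is `[N-:9]=[N+:5]=[O:6].Brc1ccc(C[C:4]#[CH:1])cc1>>Brc1ccc(C[c:4]2[n:9][n:5][o:6][cH:1]2)cc1`. As drawn, from left to right, this step is a 1,3-dipolar cycloaddition of nitrous oxide to an alkyne.

On the left stand two separate molecules. Nitrous oxide is a chain of three atoms, N9, N5 and O6, drawn with two double bonds, a negative formal charge on the end atom N9 and a positive formal charge on the central atom N5. The alkyne is a terminal one: C1 bears a hydrogen, and C4 bears a methylene group that links it to a para-bromophenyl ring. On the right stands one molecule, whose ring is drawn aromatic and is made up of the three atoms of the chain and the two alkyne carbons. Two bonds are new on the product side: O6-C1 joins the oxygen end of the chain to the alkyne's terminal carbon, and N9-C4 joins the nitrogen end to its inner carbon. No drawn bond is gone outright. In a Kekulé drawing of the ring, O6-N5 drops to a single bond, and C1-C4, the triple bond of the alkyne, drops to a double bond. The formal charges on N9 and N5 are gone on the right.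

A reaction energy here is the product side's energy less the reactant side's, taken between the separate, relaxed molecules of the two sides; in this class two molecules become one; the geometries, the harmonic frequencies and the energies all come from one level, B3LYP-D3(BJ)/def2-SVP in the gas phase; free energies are for ideal gases at 298.15 K, each species at 1 atm. The correction of this step is +14.6 kcal/mol: its reaction energy is -45.1 kcal/mol in electronic energy and -30.5 kcal/mol in free energy. By itself the entropy term is +12.1 kcal/mol: of two molecules' translation and rotation only one molecule's is left in the product; beside the entropy term stands +2.5 kcal/mol of zero-point energy and thermal enthalpy. Over all 22,021 computed steps in which two molecules become one, whatever their class, none larger than 28 non-hydrogen atoms, the median of the corrections is +18.1 kcal/mol and four in five fall between +16.1 kcal/mol and +19.7 kcal/mol; without a class to go by, the estimate is the electronic reaction energy plus 18.1 kcal/mol, give or take 2.0 kcal/mol. That count is mostly of cycloadditions, though, and a whole class of any kind can lie outside its margin, often at about 15 kcal/mol. The 56 steps counted for this class have their median correction at +15.6 kcal/mol, and four in five of the corrections lie between +14.5 kcal/mol and +16.6 kcal/mol; this step lies inside that range. The finer rule puts the reaction energy in free energy of a further step of the class at its electronic reaction energy plus 15.6 kcal/mol, margin 1.1 kcal/mol (how far that range reaches from its median); it is the correction's spread that the margin measures: how accurate the reaction energy is at this level is another matter. The coarser rule, worked on this step, gives -27.0 kcal/mol where the calculation has -30.5 kcal/mol: 3.5 kcal/mol apart, outside the coarser rule's margin of 2.0 kcal/mol. The class's rule, worked likewise: -45.1 kcal/mol plus 15.6 kcal/mol gives -29.5 kcal/mol, 1.0 kcal/mol from the computed -30.5 kcal/mol, inside the class's margin of 1.1 kcal/mol; here the class's rule comes nearer.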